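The drawn reaction is `c1cc(-n2c([C@H]3N(CC3)c3nc(N)ncc3[C:9]#[CH:8])nn3c(c(Cl)cc3)c2=O)ccc1.[N:3](=[N+:5]=[N-:6])C1CCCCC1>>[C@H]1(CCN1c1c(cnc(n1)N)-[c:9]1[n:6][n:5][n:3](C2CCCCC2)[cH:8]1)c1nn2ccc(c2c(=O)n1-c1ccccc1)Cl`. Read left to right, the step is a cycloaddition of an azide to a terminal alkyne that gives the 1,4-triazole.

On the left stand two molecules. In the substrate, C9 is triple-bonded to C8, the terminal carbon with its one hydrogen, and C9 is attached to a pyrimidine ring. That ring carries an amino group and, on the ring carbon next to the one bearing C9, the nitrogen of a four-membered ring. This four-membered ring in turn holds a fused ring system with a chlorine and a phenyl group. In the cyclohexyl azide, N3 bears the cyclohexyl ring, N5 is the central nitrogen and N6 is the terminal one. On the right, C8-N3 and C9-N6 are new bonds, and the product holds a triazole, a five-membered ring.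

The forecaster had the structures, the bonds that change, the method and what was asked, and no number. The forecaster reasoned that the main cost would lie in bending the azide and the alkyne out of linearity. It reasoned that early orbital overlap would repay this only in part. The forecaster judged that the cyclohexyl group would barely change the reactivity of the azide. The forecaster reasoned that the pyrimidine ring would be somewhat electron-poor but that the amino group and the azetidine nitrogen would donate into it, so that the alkyne should be only mildly activated. Conjugation of the ring with the alkyne was expected to give a small lowering of the barrier. The azetidine next to C9 was expected to add a little cost for the approach of N6. The forecaster assumed that the slim terminal nitrogen would limit that cost. For the forming bonds, C8-N3 was expected to be modestly shorter than C9-N6. The forecaster reasoned that the unhindered carbon C8 could approach more closely. The aryl group at C9 was expected to carry developing charge at the longer bond.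

The origin of both energies and geometries is OrbMol v2 (a neural network potential). The potential imitates ωB97M-V with def2-TZVPD. A small network trained on similar steps at the potential's target DFT level corrected geometries and energies alike. Counting starts at the two partners' complex, with gas-phase electronic energy.

For the step as drawn, the calculation shows a 30.9 kcal/mol barrier. The blind guess of 21.0 kcal/mol for the barrier lay 9.9 kcal/mol too low. The triazole product comes with a reaction energy of -63.1 kcal/mol between the minima at either end. Just one starting arrangement and conformer of the partners was followed.

The structure of the saddle point is the next question, and first the bonding in it. Here Wiberg bond orders and charges are from GFN2-xTB. The new contacts have a bond order of 0.28 for C8-N3 at the saddle point and a bond order of 0.24 for C9-N6. Within the alkyne the same structure has a bond order of 2.52 for C8-C9, and within the azide it has a bond order of 1.47 for N3-N5 and a bond order of 2.08 for N5-N6.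

For scale, the finished ring has C8-N3 measuring 1.35 Å at the path's product end and a C9-N6 distance of 1.36 Å at the path's product end. Against these stand the distances of the saddle point itself. The computation finds C8-N3 of length 2.09 Å at the transition state, and the guess of 2.12 Å for C8-N3 came out 0.03 Å too long. On the side of the pyrimidine ring, the computed structure has C9-N6 of length 2.21 Å in the transition structure. The forecast of 2.25 Å for C9-N6 was 0.04 Å too long.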